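Notes on this step, for later. The forecaster could see the structures, the bonds that change, the level and the medium; it could see no number of the calculation.

The reaction as drawn: `COC(=O)[c:10]1[n:1][n:4][cH:9][n:7][n:11]1.CC(C)[C:8]#[CH:2]>>COC(=O)[C@:10]12[N:1]=[N:4][C@H:9]([N:7]=[N:11]1)[C:8](C(C)C)=[CH:2]2`

The step drawn here, read from left to right, is a Diels-Alder reaction of an azine with an alkyne.

Partner A is `COC(=O)[c:10]1[n:1][n:4][cH:9][n:7][n:11]1`, which bears N1, N4, N7, C9, C10 and N11, and partner B is `[CH:2]#[C:8]C(C)C`, which bears C2 and C8.

Reading the drawing first. Partner A is a six-membered ring of four nitrogens and two carbons. Going round it, C10 is bonded to N1, N1 to N4, N4 to C9, C9 to N7, N7 to N11, and N11 back to C10. The ester group sits on C10 and a hydrogen on C9, and these two carbons stand opposite each other with two nitrogens between them on each side. Partner B has a triple bond between C2 and C8, with a hydrogen on C2 and the isopropyl group on C8. Two bonds form, C10-C2 and C9-C8. In the drawn product C10 and C9 are bridgeheads joined by three bridges: one through N1 and N4, one through N11 and N7, one through C2 and C8. As drawn, N1-N4 and N11-N7 are double bonds there, C2-C8 is a double bond, and the four bonds from C10 and C9 to nitrogen are single bonds.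

Now the forecast. The forecaster pictured partner A as the electron-poor partner. It reasoned that the ester group would pull electron density out of the ring and, mistakenly, that this would leave C10 the more electrophilic ring carbon; such a π acceptor makes the far carbon, here C9, the more electrophilic one. The forecaster reasoned that the isopropyl group would push electron density toward C2, so C2 should be the nucleophilic end. It concluded that C10 with C2 should be the best match. The forecaster expected C9 with C8 to suffer as the isopropyl group neared the ring. It expected a concerted but clearly asynchronous transition state, with C10-C2 the shorter of the two forming bonds. For the height, the forecaster reasoned that the stiff alkyne would raise the electronic barrier. It judged that a single ester and an alkyl group would give only limited activation. It guessed a free-energy barrier above the complex from that. The forecaster reasoned that both forming bonds would still be well above a single-bond length while the ring would clearly have begun to close. It concluded that the transition state should be central.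

Now the calculation. Along the path the bonds change in one stage, and along the path C10-C2 and C9-C8 change together.

How long are the forming bonds at the saddle point? The optimised structure has a C10-C2 distance of 2.15 Å at the transition state.

The forecast of 2.15 Å for C10-C2 is exactly the calculated value and counts as a hit.

The partner bond on the other side of the ring shows a C9-C8 distance of 2.23 Å.

The forecast of 2.45 Å for C9-C8 is 0.22 Å longer than the calculated value.

For scale, the product end has a C10-C2 distance of 1.48 Å at the product end of the path and a C9-C8 distance of 1.50 Å.

How far have the bonds come? One convention for what comes next: by bond order is meant the Wiberg bond order in the IAO basis, by charge the IAO charge, at B3LYP-D3(BJ)/def2-SVP. The forming bonds show a C10-C2 bond order of 0.33 at the transition state and a C9-C8 bond order of 0.29. Around C10 the ring has a C10-N11 bond order of 1.24 and a C10-N1 bond order of 1.24. Around C9 it has an N7-C9 bond order of 1.27 and an N4-C9 bond order of 1.27. Between the nitrogens stand an N11-N7 bond order of 1.59 and an N1-N4 bond order of 1.58. The alkyne carbons have a C2-C8 bond order of 2.48. C10-C2 stands at 31% of its change in bond order, and C9-C8 stands at 28% of its change in bond order. The two forming bonds have made 30% of their change in bond order on average.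

The blind forecast that the transition state would be central does not hold: this is an early transition state.

What does charge do between the partners? Partner B has given up 0.14 e of charge at the transition state, and partner A has taken up 0.14 e of charge at the transition state.

Now the energies. The level is M06-2X/def2-TZVP//B3LYP-D3(BJ)/def2-SVP in the gas phase, the energies are given in free energy (harmonic, 1 M) and a barrier is counted from the complex of the two partners, unless something else is named.

What does it cost to reach this geometry? Partner A needs 21.4 kcal/mol of electronic energy to distort partner A into its transition-state shape at B3LYP-D3(BJ)/def2-SVP in the gas phase. Partner B needs 9.1 kcal/mol of electronic energy to distort partner B into its transition-state shape at B3LYP-D3(BJ)/def2-SVP in the gas phase. Between the two stands an electronic interaction energy of -21.5 kcal/mol between the two distorted partners at the transition state at B3LYP-D3(BJ)/def2-SVP in the gas phase. The 21.4 kcal/mol of electronic energy to distort partner A, the 9.1 kcal/mol of electronic energy to distort partner B and the electronic interaction energy of -21.5 kcal/mol between them add up to the barrier of 9.0 kcal/mol in electronic energy above the separated molecules at B3LYP-D3(BJ)/def2-SVP in the gas phase.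

Over the whole path the step has a reaction energy that comes to -30.1 kcal/mol between the minima at the two ends of the path, in free energy (harmonic, 1 M) at M06-2X/def2-TZVP//B3LYP-D3(BJ)/def2-SVP in the gas phase.

For the climb itself the calculation gives a barrier that comes to 22.4 kcal/mol above the complex of the two partners, in free energy (harmonic, 1 M) at M06-2X/def2-TZVP//B3LYP-D3(BJ)/def2-SVP in the gas phase.

The blind forecast of 24.0 kcal/mol for the barrier in free energy (harmonic, 1 M) above the complex of the two partners at M06-2X/def2-TZVP//B3LYP-D3(BJ)/def2-SVP in the gas phase lies 1.6 kcal/mol over the calculated value and counts as a hit.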